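Look first at what sits on the reacting atoms in `CCOC(=O)[C@@H:8](C)/[CH:2]=[CH:1]\[CH:9]=[CH2:7]`. C8 is a saturated carbon that bears H8, a methyl group and the ester group, and it is joined to C2. From C2 the chain runs on over C1 and C9 to C7, a terminal methylene end. What has to happen to reach `CCOC(=O)/[C:8](C)=[CH:2]\[CH:1]=[CH:9]/[CH3:7]`? The bond H8-C8 breaks and the bond H8-C7 forms. C8-C2 rises to a double bond and so does C1-C9, while C2-C1 drops to a single bond and C9-C7 drops to a single bond as well. In the transition state, the ester carbonyl group is s-cis to the forming C8-C2 double bond.

How high would you put the climb from the structures alone? The forecaster reasoned that a carbon-hydrogen bond has to be largely broken at the top, so that a shift of this kind should be costly in itself. It thought that the ester group and the methyl group on C8 would both stabilise a carbon that is giving up its hydrogen, so that the climb should come out lower than for an unsubstituted chain. For the reaction energy, the forecaster argued that the new double bond at C8 would bring the carbonyl group into conjugation with the chain. It also expected an alkene with three substituents to be better than the terminal methylene end that is used up, so the product should lie clearly below the reactant.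

Now you need a convention: energies are given in electronic energy at ωB97M-V/def2-TZVP//B3LYP-D3(BJ)/def2-SVP in the gas phase, unless something else is named, and a barrier is counted from the reactant at its lowest located minimum. For this saddle point the calculation finds a barrier of 38.3 kcal/mol in electronic energy above the reactant at its lowest located minimum at ωB97M-V/def2-TZVP//B3LYP-D3(BJ)/def2-SVP in the gas phase. The blind forecast of 33.0 kcal/mol for the barrier in electronic energy above the reactant at its lowest located minimum at ωB97M-V/def2-TZVP//B3LYP-D3(BJ)/def2-SVP in the gas phase was 5.3 kcal/mol too low. What of the two sides of the step? You get a reaction energy in electronic energy between the separate, relaxed molecules of the two sides at ωB97M-V/def2-TZVP//B3LYP-D3(BJ)/def2-SVP in the gas phase that comes to -2.9 kcal/mol. On that quantity, the blind forecast of -7.0 kcal/mol for the reaction energy in electronic energy between the separate, relaxed molecules of the two sides at ωB97M-V/def2-TZVP//B3LYP-D3(BJ)/def2-SVP in the gas phase was 4.1 kcal/mol too low.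

From where else can you count? The path itself ends in a minimum of its own, and from it the same saddle point has a barrier of 36.0 kcal/mol in electronic energy above the minimum at the reactant end of the path at ωB97M-V/def2-TZVP//B3LYP-D3(BJ)/def2-SVP in the gas phase. And what do other levels say of the same geometries? Side by side, on the geometries optimised at B3LYP-D3(BJ)/def2-SVP, the saddle point's and those of the minima on both sides, the barrier in electronic energy above the reactant at its lowest located minimum in the gas phase comes to 33.2 kcal/mol at B3LYP-D3(BJ)/def2-SVP, 37.8 kcal/mol at M06-2X/6-311+G(d,p), 38.0 kcal/mol at M06-2X/def2-TZVP, 33.1 kcal/mol at PBE0-D3(BJ)/def2-TZVP and 38.3 kcal/mol at ωB97M-V/def2-TZVP. Against the geometry's own level, going from B3LYP-D3(BJ)/def2-SVP to M06-2X/def2-TZVP//B3LYP-D3(BJ)/def2-SVP, in electronic energy in the gas phase, raises the barrier, counted from the reactant at its lowest located minimum, by 4.8 kcal/mol. With the other basis set, going from B3LYP-D3(BJ)/def2-SVP to M06-2X/6-311+G(d,p)//B3LYP-D3(BJ)/def2-SVP, in electronic energy in the gas phase, raises the barrier, counted from the reactant at its lowest located minimum, by 4.6 kcal/mol. Finally, going from B3LYP-D3(BJ)/def2-SVP to PBE0-D3(BJ)/def2-TZVP//B3LYP-D3(BJ)/def2-SVP, in electronic energy in the gas phase, moves the barrier, counted from the reactant at its lowest located minimum, by 0.1 kcal/mol, which counts as about the same.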